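`[N-:2]=[N+:9]=[O:3].COC(OC)[C:6]1=[CH:1]CCC1`

Read as drawn, the double bond C1-C6 lies in a five-membered carbon ring. C6 carries the dimethoxymethyl group and C1 carries one hydrogen. The other partner is nitrous oxide, with N2 and O3 at its two ends and N9 between them. The reaction as drawn is `[N-:2]=[N+:9]=[O:3].COC(OC)[C:6]1=[CH:1]CCC1>>COC(OC)[C@:6]12CCC[C@H:1]1[O:3][N:9]=[N:2]2`. As drawn, from left to right, this step is a 1,3-dipolar cycloaddition of nitrous oxide to an alkene. Two bonds form, O3-C1 and N2-C6, and they close a ring of C1, C6, N2, N9 and O3. In the same step C1-C6 drops to a single bond, and O3-N9 drops to a single bond.

The forecaster reasoned that nitrous oxide is a feeble dipole and that its terminal nitrogen is only weakly nucleophilic. The molecule would also have to bend in the transition state. The forecaster judged that the dimethoxymethyl group would do little to lower the barrier electronically. A barrier slightly above that of a simple terminal alkene was therefore expected. On the energy of the reaction, the forecaster reasoned that a weak nitrogen-oxygen single bond would remain in the new ring. The adduct was expected to lie below the separated molecules, with the gain trimmed by the quaternary centre at C6 and the fused bicycle.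

For the energies, what follows is electronic energy at ωB97M-V/def2-TZVP on geometries from B3LYP-D3(BJ)/def2-SVP in the gas phase, with each barrier counted from the separated molecules, wherever nothing else is named. For this saddle point the calculation gives a barrier that comes to 25.3 kcal/mol above the separated molecules, in electronic energy at ωB97M-V/def2-TZVP//B3LYP-D3(BJ)/def2-SVP in the gas phase. The blind forecast of 28.0 kcal/mol for the barrier in electronic energy above the separated molecules at ωB97M-V/def2-TZVP//B3LYP-D3(BJ)/def2-SVP in the gas phase lies 2.7 kcal/mol over the calculated value.

The same saddle point also carries a barrier that comes to 29.5 kcal/mol above the complex of the two partners, in electronic energy at ωB97M-V/def2-TZVP//B3LYP-D3(BJ)/def2-SVP in the gas phase. Counted from the complex of the two partners the barrier in electronic energy at B3LYP-D3(BJ)/def2-SVP in the gas phase is 5.7 kcal/mol higher than counted from the separated molecules. The depth of the complex is no sharp number here: in a double-zeta basis close partners borrow each other's basis functions, and that lowers both the complex and the transition state by a few kcal/mol against the separated molecules.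

The next question is what a change of method does to one set of structures. One set of structures, the saddle point and the minima on both sides as optimised at B3LYP-D3(BJ)/def2-SVP, gives a barrier in electronic energy above the separated molecules in the gas phase of 19.8 kcal/mol at B3LYP-D3(BJ)/def2-SVP, 25.2 kcal/mol at B3LYP/6-31G(d), 23.7 kcal/mol at B3LYP-D3(BJ)/def2-TZVP and 25.3 kcal/mol at ωB97M-V/def2-TZVP. Taking the geometry's own level as the reference, from B3LYP-D3(BJ)/def2-SVP to B3LYP/6-31G(d)//B3LYP-D3(BJ)/def2-SVP the barrier, counted from the separated molecules, rises by 5.4 kcal/mol; both barriers are in electronic energy in the gas phase. Against that same reference, from B3LYP-D3(BJ)/def2-SVP to B3LYP-D3(BJ)/def2-TZVP//B3LYP-D3(BJ)/def2-SVP the barrier, counted from the separated molecules, rises by 3.9 kcal/mol; both barriers are in electronic energy in the gas phase.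

What remains is where the step leads. The step has a reaction energy of -17.4 kcal/mol between the separate, relaxed molecules of the two sides, in electronic energy at ωB97M-V/def2-TZVP//B3LYP-D3(BJ)/def2-SVP in the gas phase. The blind forecast of -12.0 kcal/mol for the reaction energy in electronic energy between the separate, relaxed molecules of the two sides at ωB97M-V/def2-TZVP//B3LYP-D3(BJ)/def2-SVP in the gas phase lies 5.4 kcal/mol over the calculated value. The path has a reaction energy of -12.1 kcal/mol between the minima at the two ends of the path, in electronic energy at ωB97M-V/def2-TZVP//B3LYP-D3(BJ)/def2-SVP in the gas phase. The geometry's own level gives a reaction energy of -6.4 kcal/mol between the minima at the two ends of the path, in electronic energy at B3LYP-D3(BJ)/def2-SVP in the gas phase.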